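`[H]/N=[CH:6]\[O:9]CO.[CH2:1]=[CH2:8]`

At the reacting carbon C6 of `[H]/N=[CH:6]\[O:9]CO.[CH2:1]=[CH2:8]>>[H]/N=[CH:6]\[CH2:1][CH2:8][O:9]CO` stand three neighbours: a hydrogen, an imine nitrogen that bears its own hydrogen, and O9, which in turn bears a hydroxymethyl group. The steps classed with this one are steps that start from two molecules, taken from a public data set and computed anew; they share one pattern of bonds with it: a carbon-carbon bond forms, a carbon-oxygen bond forms, a carbon-oxygen bond breaks and a carbon-carbon double bond becomes a single bond. Membership goes by the changing bonds and by which of them share an atom, not by what else the molecules bear; the largest member has 10 non-hydrogen atoms. The first reactant, `[H]/N=[CH:6]\[O:9]CO`, has five non-hydrogen atoms, and C6 is the one carbon in it that carries a double bond. The partner `[CH2:1]=[CH2:8]` is ethene, and its two ends are alike as drawn: C1 and C8 are methylene carbons joined by the double bond, each with two hydrogens and no other group. Both molecules are neutral, no atom in them carries a formal charge, and neither contains a ring. The carbon-oxygen bond C6-O9 breaks. C1-C6 forms as a new carbon-carbon bond, C8-O9 forms as a new carbon-oxygen bond, and C8-C1 drops to a single bond. At the saddle point the reacting atoms C1, C6, O9 and C8 form a ring of four atoms. In the product `[H]/N=[CH:6]\[CH2:1][CH2:8][O:9]CO`, C6 bears C1 where it bore O9, O9 bears C8 where it bore C6, and C1 and C8 are a chain of two methylene groups between C6 and O9. Both barriers are electronic energies in the gas phase, counted from the separated molecules, on geometries from B3LYP-D3(BJ)/def2-SVP. This step's barrier is 60.9 kcal/mol at B3LYP-D3(BJ)/def2-SVP and 67.0 kcal/mol at ωB97M-V/def2-TZVP: it moves by +6.1 kcal/mol. In its class, 179 steps computed alike, the same change comes to +5.3 kcal/mol in the median and to between +2.7 kcal/mol and +9.2 kcal/mol in eight of ten: this step lies inside that span. The barrier at ωB97M-V/def2-TZVP of a next step computed alike is estimated by its barrier at B3LYP-D3(BJ)/def2-SVP with the class's median added, give or take 3.9 kcal/mol: it held in eight of ten or more of these steps. Left as it stands, this step's 60.9 kcal/mol at B3LYP-D3(BJ)/def2-SVP lies 6.1 kcal/mol from its barrier at ωB97M-V/def2-TZVP; the sum with the median, 66.2 kcal/mol, is 0.8 kcal/mol off, within the allowance. The 179 steps counted include this step.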